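`Cl[C:3]1=[CH:1]C[CH:2]=[CH:6]1.C[CH:5]=[O:9]`

C2-C5 and C1-O9 are the two bonds to make in `Cl[C:3]1=[CH:1]C[CH:2]=[CH:6]1.C[CH:5]=[O:9]>>C[C@H:5]1[C@@H:2]2C[C@@H:1]([C:3](Cl)=[CH:6]2)[O:9]1`. As drawn, from left to right, this step is a hetero-Diels-Alder reaction of a diene with a heterodienophile. The diene is `Cl[C:3]1=[CH:1]C[CH:2]=[CH:6]1`, a five-membered carbocycle with C1 and C2 as its ends, each bearing one hydrogen, and a methylene carbon joining them. Chlorine is on the inner carbon C3, and hydrogen on the inner carbon C6. The heterodienophile is `C[CH:5]=[O:9]`: C5 carries the methyl group and a hydrogen and is double-bonded to O9. C5-O9 drops to a single bond. C3-C1 drops to a single bond. C2-C6 drops to a single bond. C6-C3 rises to a double bond. The product `C[C@@H:5]1[O:9][C@H:1]2C[C@@H:2]1[CH:6]=[C:3]2Cl` is a bicycle: C5 and O9 now bridge C2 and C1, with the chlorine on the new double bond. The transition state is endo, reference group methyl, its reacting atoms forming a ring of six atoms. In this class two molecules meet at the saddle point; its barriers here are measured from the separated molecules, at B3LYP-D3(BJ)/def2-SVP, gas phase, on that level's own geometries and harmonic frequencies. At absolute zero the vibrations still hold energy, the zero-point energy; its change up to the saddle point corrects the electronic barrier. This step's barrier is 19.1 kcal/mol in electronic energy and 21.7 kcal/mol with zero-point energy: a correction of +2.6 kcal/mol. +2.0 kcal/mol is the median correction over 630 of the class's steps, and +1.4 kcal/mol to +2.5 kcal/mol holds four in five of them; the step told here lies over that range. With only the electronic barrier of a further step in hand: add 2.0 kcal/mol, keep 0.6 kcal/mol as margin; at least four of five counted steps lay inside. Here: 21.1 kcal/mol by the sum, 21.7 kcal/mol by the calculation: 0.6 kcal/mol apart, inside the margin; the margin is the longer of that range's two sides from the median, so a step beyond the end nearer the median can still lie inside it.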